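Look at the groups in `C/[N:9]=[N+:3](\C)[N-:4]c1ccc(Br)cc1.[CH:6]#[CH:5]>>C[N:9]1[N:3](C)[N:4](c2ccc(Br)cc2)[CH:5]=[CH:6]1`. N9 carries a methyl group, the central nitrogen N3 carries a second methyl group, and N4 carries a para-bromophenyl ring. The step drawn here, read from left to right, is a 1,3-dipolar cycloaddition of an azimine to an alkyne.

The three nitrogens form an open chain with N3 in the middle. As drawn, N9 is double-bonded to N3, N3 holds a formal positive charge, and N4 holds a formal negative charge, so the two charges sit on neighbouring atoms. The ends of the chain, N9 and N4, are the atoms that meet the alkyne. Each end has one substituent, a methyl group on N9 and the bromophenyl ring on N4, so the two ends carry different groups. The bromine stands opposite the point where that ring is joined to N4. The partner is acetylene itself: C5 and C6 are joined by a triple bond, and each bears one hydrogen and nothing else. Its two carbons are alike as drawn, and the labels tell them apart: C6 goes to N9, and C5 goes to N4.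

Two bonds form. N9-C6 is a new bond at the methyl-bearing end of the chain, and N4-C5 is a new bond at the aryl-bearing end. N9-N3 drops to a single bond, and C6-C5 drops to a double bond. N3 and N4 are drawn joined by a single bond on both sides of the arrow, and the product is drawn with no formal charges. The new ring closes through N9, N3, N4, C5 and C6: each nitrogen still bears its substituent, and C5 and C6 each bear one hydrogen.

On geometries from B3LYP-D3(BJ)/def2-SVP throughout: electronic energies in the gas phase, with barriers from the separated molecules. At B3LYP-D3(BJ)/def2-SVP this step's barrier is 12.9 kcal/mol, at B3LYP-D3(BJ)/def2-TZVP 16.4 kcal/mol: a move by +3.5 kcal/mol. Eight of ten of the 255 steps of its class computed alike show a move between +3.7 kcal/mol and +6.3 kcal/mol, with a median of +5.2 kcal/mol: this step lies under the lower end of that span. Add the class's median to a barrier at B3LYP-D3(BJ)/def2-SVP: in eight of ten or more of these steps the sum lay within 1.5 kcal/mol of the barrier at B3LYP-D3(BJ)/def2-TZVP; on a next step of the class allow for as much. On this step itself 12.9 kcal/mol with the median added gives 18.1 kcal/mol, 1.7 kcal/mol from the 16.4 kcal/mol at B3LYP-D3(BJ)/def2-TZVP: outside that allowance.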